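Question: for the reaction `C[c:8]1[n:4][c:2](N)[c:6](N)[n:3]1N>>C[C:8]1=[N:4][C:2]1(N)/[C:6](N)=[N:3]/N`, which bonds change between the labelled atoms, and what barrier belongs to the step?

As drawn, a methyl group sits on C8, amino groups sit on C2 and C6, a third amino group sits on the ring nitrogen N3, and N4 bears no substituent. These five atoms make up the five-membered ring of `C[c:8]1[n:4][c:2](N)[c:6](N)[n:3]1N`, an imidazole in which C8 stands between the two ring nitrogens and C2 and C6 are the two neighbouring ring carbons.

What is called its class here: steps of two public data sets, computed anew, whose bonds form, break and change in order between the same elements and in the same pattern as this one's.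

The reactant has one ring and three amino groups, and the product `C[C:8]1=[N:4][C:2]1(N)/[C:6](N)=[N:3]/N` is an isomer of it: no atom enters or leaves, and each amino group stays on the atom that carried it in the reactant. In the reactant, C2 and C8 are not bonded to each other, and N4 lies between them. In this step C2-C8 forms, a new bond across the ring. N3-C8 breaks, and the five-membered ring opens at the nitrogen that carries the amino group. C6-C2 drops to a single bond, and N3-C6 rises to a double bond. C2-N4, a ring bond of the imidazole, stands as a single bond in the product.

New in the product is a three-membered ring of C2, C8 and N4. C8 now bears the methyl group and a double bond to N4. C2 now bears its amino group and an open side chain, which runs through C6 to N3 and ends in the amino group on N3.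

Electronic energies in the gas phase, barriers from the minimum at the reactant end of the path; both levels on geometries from B3LYP-D3(BJ)/def2-SVP.

At B3LYP/def2-SVP this step's barrier is 85.7 kcal/mol, at B3LYP-D3(BJ)/def2-SVP 86.1 kcal/mol: a move by +0.4 kcal/mol.

For that change the class's median is +0.2 kcal/mol over 52 steps computed alike; eight of ten lie between -0.2 kcal/mol and +0.5 kcal/mol; this step lies inside that span.

The class's median move, +0.2 kcal/mol, is small: what counts on a next step of this class computed alike is the allowance: the barrier at B3LYP/def2-SVP with the median added came within 0.4 kcal/mol of the barrier at B3LYP-D3(BJ)/def2-SVP in eight of ten or more of these steps.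

On this step itself 85.7 kcal/mol with the median added gives 85.9 kcal/mol, 0.2 kcal/mol from the 86.1 kcal/mol at B3LYP-D3(BJ)/def2-SVP: within that allowance; without the median added the miss is 0.4 kcal/mol; this step is itself among the 52 steps counted.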